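We begin with the groups beside each moving bond: a fluorinated benzene ring meets a furoxan ring in one drawing and a thiazole ring in the other. Case A is `c1ccc[c:6](-[c:5]2[c:4]([n:7]o[n+]2[O-])-[c:3]2[cH:8]ccc[c:1]2[F:2])c1F`. Case B is `C(C)(=O)Nc1ncc[c:9](-[c:16]2[s:14]c(C3CCN(CC3)C3CC3)[n:15][c:13]2-[c:18]2[c:17]([F:11])c(cc[cH:19]2)NS(c2c(ccc(c2)F)F)(=O)=O)[cH:10]1`. Each shows the passage of two joined aromatic rings through one plane. We take every number on this board from one calculation. The source of both geometries and energies is a neural network potential named OrbMol v2. Next to the axis of case A, C1 bears a fluorine, C8 bears a hydrogen, C5 bears an aryl ring and N7 is bare. Around C13-C18 of case B, C17 bears a fluorine, C19 bears a hydrogen, C16 bears an aryl ring and N15 is bare. The set of neighbours is the same on both boards, and the difference lies in what carries it. In case A, the furoxan holds its extra oxygen on the nitrogen bonded to C5, and C5 holds a second fluorophenyl ring through C6. In case B, the thiazole has S14 bonded to C16, and C16 holds a pyridine ring through C9, with an acetamide group on that pyridine.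

We walk case A through first. Going through the plane brings C1 of case A past N7 and C8 past C5. The angle between the two ring planes of case A moves from about 50° through 7° at the transition state to about 50°. Where C1 of case A passes N7, the nearest approach is F2···N7 at 2.62 Å. C5-C6 of case A turns as well on the way. The scale is gas-phase electronic energy, from the starting minimum. On the board we now write a saddle point 3.5 kcal/mol above the start for case A. Each barrier comes from one starting conformer only. The end minus the start of case A comes to 0.9 kcal/mol, and the two count as level. The potential mimics ωB97M-V/def2-TZVPD.

Now we walk case B through. At the transition state C16 of case B faces C19 and N15 faces C17. At the transition state the angle between the two ring planes of case B comes to 3°; it is about 65° before the turn and about 55° after the turn. The torsion angle C16-C13-C18-C17 of case B measures -175° in the transition state. At the transition state, where C16 of case B meets C19, C9···H19 is down to 2.35 Å. On the edge where N15 of case B faces C17, the closest contact at the saddle point is N15···F11 at 2.59 Å. C13-C18 of case B keeps the value 1.48 Å from start to end. C9-C16 of case B turns as well on the way. We write a climb of 8.9 kcal/mol to the saddle point for case B on the board, with 6.3 kcal/mol for the reverse step of case B beside it. The end of case B lies 2.6 kcal/mol above the start. From case A to case B the barrier goes up by 5.4 kcal/mol. The piperidine ring with its cyclopropyl group and the sulfonamide arm ending in a difluorophenyl ring belong to case B alone, and the furoxan oxygens belong to case A alone. These molecules differ in more than the groups next to the axis. One last note goes on the board. A single transition state was computed per molecule, and others may exist.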